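`C[C:3]1=[C:4](C#N)[C@:7]2(C#N)[CH:8]=[CH:1][C@H:10]1[CH2:5][CH2:9]2>>C[c:3]1[cH:10][cH:1][cH:8][c:7](C#N)[c:4]1C#N.[CH2:5]=[CH2:9]`

`C[C@@:7]12[CH:8]=[CH:1][C@@H:10]([CH2:5][CH2:9]1)[C:3](C)=[C:4]2C#N>>C[c:7]1[cH:8][cH:1][cH:10][c:3](C)[c:4]1C#N.[CH2:5]=[CH2:9]`

The two reactions drawn here belong to one class: read from left to right, each is a retro-Diels-Alder loss of an alkene from a bicyclooctadiene to an arene.

The cyano member and the methyl member share one skeleton: two bridgehead carbons, C7 and C10, joined by three bridges of two carbons each. One bridge is C3-C4, drawn double, with a methyl group on C3 and a cyano group on C4. The second is C8-C1, also drawn double, with a hydrogen on each carbon. The third is saturated and consists of the methylene carbons C9 and C5. C10 carries a hydrogen. The same two bonds break in both reactions, C7-C9 and C10-C5, and no bond forms between atoms that are apart in the reactant. C5-C9 rises to a double bond, and this bridge leaves as ethene, the product common to both reactions. The ring left behind is a six-membered benzene ring.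

The one group that is changed stands on C7: a cyano group in the cyano member, a methyl group in the methyl member. C7 is a reacting atom, as it loses its bond to C9. The arene of the cyano member carries cyano groups on C7 and C4 and a methyl group on C3. The arene of the methyl member carries methyl groups on C7 and C3 and a cyano group on C4.

No lower barrier is named where the two lie within 1.0 kcal/mol; both kinds of energy are computed on one set of geometries, optimised at B3LYP-D3(BJ)/def2-SVP, with the harmonic frequencies from there; the zero of both barriers is the reactant at its lowest located minimum; the numbers compared are barriers at B3LYP-D3(BJ)/def2-SVP in the gas phase; zero-point-corrected means that the zero-point energy of the harmonic vibrations is added to the electronic energy.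

The cyano member's barrier stands at 28.4 kcal/mol and the methyl member's at 29.9 kcal/mol in electronic energy; the cyano member's is the lower by 1.5 kcal/mol.

In the zero-point-corrected energy the barrier is 25.7 kcal/mol for the cyano member and 27.1 kcal/mol for the methyl member; the gap is 1.4 kcal/mol, and the lower barrier is the cyano member's.

The change from electronic energy to the zero-point-corrected energy moves the cyano member's barrier by -2.7 kcal/mol and the methyl member's by -2.8 kcal/mol: the gap (the methyl member's barrier less the cyano member's) goes from +1.5 kcal/mol to +1.4 kcal/mol and so moves by 0.1 kcal/mol.

For the 130 pairs counted in this class, which 110 reactions make up, the same change of the kind of energy moves a barrier by 2.6 kcal/mol in the median and a pair's gap by 0.1 kcal/mol, sizes without sign; eight of ten gaps move by 0.3 kcal/mol or less; 61 of the pairs have a gap that is called in electronic energy: in the zero-point-corrected energy the order is kept in 61 of these, turned round in none and too close to call in none; this pair is among those counted.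

When a further pair of the class is taken up, the gap in electronic energy carries over to the zero-point-corrected energy as it is, within 0.3 kcal/mol in eight cases of ten; a barrier by itself moves by 2.6 kcal/mol in the median, at least twice as far as a gap (0.1 kcal/mol); how true the harmonic treatment is lies outside these numbers.

Here the gap moves by 0.1 kcal/mol, which is within the allowance of 0.3 kcal/mol; and the order stands: the lower barrier is the cyano member's in electronic energy and in the zero-point-corrected energy.

How often such an estimate holds was counted on some computed cases of the class; for further cases it may hold less often.

B3LYP-D3(BJ)/def2-SVP puts the electronic barriers too low: on the same geometries ωB97M-V/def2-TZVP gives 35.9 kcal/mol for the cyano member and 36.4 kcal/mol for the methyl member. By those values the two barriers are too close to rank. With zero-point energy, by the same corrections as above, they become 33.2 kcal/mol for the cyano member and 33.6 kcal/mol for the methyl member, so there the two barriers are too close to rank.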